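`C[N+:2](C)([C@H:10](CC#N)[CH3:1])[O-:5]`

A: As drawn, `C[C@@H:10]([CH2:6]C#N)[N+:2](C)(C)[O-:5]` has C10 bonded to N2, and N2 carries two methyl groups and O5. N2 has a formal plus and O5 a formal minus. C10 also holds a methyl group and the methylene carbon C6, and C6 bears the cyano group.

B: Which hydrogens are on offer to O5?

A: O5 is joined to N2, N2 to C10, and C10 to both C6 and C1, so there are two kinds of hydrogen to consider: H6 on the methylene carbon C6 and H1 on the methyl carbon C1. With H6, the bond H6-O5 forms, H6-C6 breaks and C10-N2 breaks in the same step. C6-C10 rises to a double bond. That fork has two branches: the methylene hydrogen Z-alkene path ends in `C/C=C\C#N`, and the methylene hydrogen E-alkene path ends in `C/C=C/C#N`.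

B: And with H1?

A: H1-O5 forms, H1-C1 breaks and C10-N2 breaks in the same step. C1-C10 rises to a double bond. The methyl hydrogen path ends in `[CH2:1]=[CH:10]CC#N`. Each of the three paths also gives `CN(C)O`.

B: What would one expect from the structures alone?

A: The forecaster reasoned that the cyano group on C6 would loosen H6. It expected negative character developing at C6 to spread onto the cyano group. The new double bond should be conjugated with that group. H1 on the plain carbon C1 would have no such activation. The forecaster expected that the methyl hydrogen path would have the largest barrier. The forecaster thought that the methyl group and the cyano group would press on each other on the same side of the forming double bond. The forecaster expected that the methylene hydrogen E-alkene path would have the smallest barrier.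

B: And the barriers?

A: Unless something else is named, an energy here is an electronic energy at ωB97M-V/def2-TZVP on geometries from B3LYP-D3(BJ)/def2-SVP in the gas phase, and a barrier is counted from the reactant at its lowest located minimum. The blind forecast that the barriers would rise in the order the methylene hydrogen E-alkene path, the methylene hydrogen Z-alkene path and the methyl hydrogen path holds as far as the calculation tells them apart: in rising order of the barrier in electronic energy above the reactant at its lowest located minimum at ωB97M-V/def2-TZVP//B3LYP-D3(BJ)/def2-SVP in the gas phase: the methylene hydrogen Z-alkene path, 16.3 kcal/mol, and the methylene hydrogen E-alkene path, 17.2 kcal/mol, about the same; the methyl hydrogen path, 27.9 kcal/mol.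

B: Take the transition state on the way to the Z-alkene. What does it look like?

A: The optimised structure has 1.17 Å for H6-O5 and 1.47 Å for H6-C6 and 1.75 Å for C10-N2 at the transition state of the methylene hydrogen Z-alkene path. The bond orders are of Wiberg's kind, in the IAO basis, at B3LYP-D3(BJ)/def2-SVP.

B: How far have H6-O5 and H6-C6 come, then?

A: H6-O5 has made 56% of its change in bond order at the transition state of the methylene hydrogen Z-alkene path, and H6-C6 has made 58% of its change in bond order.

B: The same questions for the E-alkene.

A: Here the calculation finds 1.19 Å for H6-O5 and 1.44 Å for H6-C6 and 1.77 Å for C10-N2 at the transition state of the methylene hydrogen E-alkene path. H6-O5 has made 54% of its change in bond order, and H6-C6 has made 56% of its change in bond order.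

B: And H1 on its way from C1 to O5?

A: That structure has 1.27 Å for H1-O5 and 1.33 Å for H1-C1 and 2.11 Å for C10-N2 at the transition state of the methyl hydrogen path. H1-O5 has made 48% of its change in bond order, and H1-C1 has made 49% of its change in bond order.

B: Now set the barriers of the two methylene paths side by side.

A: The barrier in electronic energy above the reactant at its lowest located minimum at ωB97M-V/def2-TZVP//B3LYP-D3(BJ)/def2-SVP in the gas phase of the methylene hydrogen E-alkene path and that of the methylene hydrogen Z-alkene path lie 0.9 kcal/mol apart, which counts as about the same. The methylene hydrogen Z-alkene path and the methylene hydrogen E-alkene path lie too close to name a winner.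

B: And the methyl hydrogen path beside the Z-alkene path?

A: The barrier in electronic energy above the reactant at its lowest located minimum at ωB97M-V/def2-TZVP//B3LYP-D3(BJ)/def2-SVP in the gas phase of the methyl hydrogen path lies 11.6 kcal/mol above that of the methylene hydrogen Z-alkene path.

B: Where do the three transition states differ?

A: The bond to compare is C10-N2, and in rising order of the length of C10-N2 at the transition state: the methylene hydrogen Z-alkene path, 1.75 Å, and the methylene hydrogen E-alkene path, 1.77 Å, about the same; the methyl hydrogen path, 2.11 Å. In rising order of the share of its change in bond order that C10-N2 has made at the transition state: the methylene hydrogen Z-alkene path, 25%, and the methylene hydrogen E-alkene path, 26%, about the same; the methyl hydrogen path, 56%.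

B: How do the bonds stand against each other inside each structure?

A: At the transition state of the methylene hydrogen Z-alkene path, H6-C6 and H6-O5 are about equally far along, and at the transition state of the methylene hydrogen Z-alkene path, H6-O5 is further along than C10-N2. H6-C6 and H6-O5 are about equally far along at the transition state of the methylene hydrogen E-alkene path, and H6-O5 is further along than C10-N2 at the transition state of the methylene hydrogen E-alkene path. H1-C1 and H1-O5 are about equally far along at the transition state of the methyl hydrogen path. Along the reaction coordinate, the transition state is central in all three paths.

B: What remains for the products on each side?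

A: In rising order of the reaction energy in electronic energy between the separate, relaxed molecules of the two sides at ωB97M-V/def2-TZVP//B3LYP-D3(BJ)/def2-SVP in the gas phase: the methylene hydrogen Z-alkene path, 5.0 kcal/mol, and the methylene hydrogen E-alkene path, 5.5 kcal/mol, about the same; the methyl hydrogen path, 8.9 kcal/mol.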